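Notes to self on the allyl vinyl ether `c1ccc(C/[CH:6]=[CH:4]\[O:5][CH2:2][CH:9]=[CH2:1])cc1` going to the aldehyde `c1ccc(C[C@H:6]([CH2:1][CH:9]=[CH2:2])[CH:4]=[O:5])cc1`.

What sits where, read off the drawing. O5 links two pieces. On one side is the vinyl part, C4 and C6 joined by a double bond of cis geometry, and C6 carries a benzyl group. On the other side is the allyl part: the methylene C2 is bonded to O5, then comes C9, then the terminal methylene C1. The phenyl ring is one carbon away from C6 and is the same in reactant and product. In the product C6 is a stereocentre bearing the benzyl group, the allyl group and the aldehyde carbon C4.

The bonds that have to change: C6-C1 forms, O5-C2 breaks. C4-O5 rises to a double bond, and so does C2-C9. C6-C4 drops to a single bond, and C9-C1 drops to a single bond as well. The reacting atoms make a ring of six atoms at the transition state, and the path studied here is the boat one.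

What one would expect from the structures alone. The forecaster reasoned that a sigmatropic shift of this kind should have one transition state and no intermediate, so the path should run in one stage. The forecaster thought the benzyl group on C6 should shift the barrier neither way by much. It reasoned that the boat should cost something over the chair, and it expected the barrier to sit above the value it would give a chair. On timing, the forecaster argued that the breaking bond should be the weaker one and that the growing carbonyl should stabilise the oxygen end, so O5-C2 was expected to change before C6-C1. The forecaster judged that the carbonyl formation would not push the transition state toward the reactant side, so it guessed central.

Now along the path. Conventions, stated once: what follows is electronic energy at B3LYP-D3(BJ)/def2-SVP in the gas phase wherever nothing else is named, with each barrier counted from the minimum at the reactant end of the path. Also, by bond order is meant the Wiberg bond order in the IAO basis, by charge the IAO charge.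

Start near the reactant end of the stretch and look at the two ends of the chain, C6 and C1, and at the ether link to C2: 4% into the stretch of the path in which the bonds change, the electronic energy at B3LYP-D3(BJ)/def2-SVP in the gas phase stands at 16.9 kcal/mol above the minimum at the reactant end of the path; C6-C1 is 2.79 Å long (bond order 0.03), O5-C2 is 1.55 Å long (0.83).

Next question: where is the top? In the calculation, the transition state lies at 40% of the stretch of the path in which the bonds change. The climb to it comes out as a barrier of 29.9 kcal/mol in electronic energy above the minimum at the reactant end of the path at B3LYP-D3(BJ)/def2-SVP in the gas phase. A single point on the same geometry gives a barrier of 36.4 kcal/mol in electronic energy above the minimum at the reactant end of the path at ωB97M-V/def2-TZVP//B3LYP-D3(BJ)/def2-SVP in the gas phase. For the height, the blind forecast of 33.0 kcal/mol for the barrier in electronic energy above the minimum at the reactant end of the path at B3LYP-D3(BJ)/def2-SVP in the gas phase lies 3.1 kcal/mol over the calculated value.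

How do the two sigma bonds compare at the top? Here at the transition state, O5-C2 is further along than C6-C1. Concerning the sequence over the whole path, the blind forecast that O5-C2 would change before C6-C1 along the path holds: along the path O5-C2 changes before C6-C1.

Then go past the top and look at the same two distances again, on the product side: 75% into the stretch of the path in which the bonds change, the electronic energy at B3LYP-D3(BJ)/def2-SVP in the gas phase stands at 18.2 kcal/mol above the minimum at the reactant end of the path; C6-C1 is 2.07 Å long (bond order 0.67), O5-C2 is 2.38 Å long (0.07).

Two things left to file. On where the top lies, the blind forecast that the transition state would be central holds: judged by how far the bond changes have come, the transition state is central. The forecast that the path would run in one stage holds: the path has a single stage.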